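Which bonds have to be made and broken in `C[C:9](C)=[N+:5](c1ccccc1F)[BH3-:7]>>C[CH:9](C)[N:5](c1ccccc1F)[BH2:7]`? H7-C9 forms and B7-H7 breaks. As drawn, from left to right, this step is a hydride shift from boron to carbon in the Lewis adduct of a borane and an imine. The step starts from the Lewis adduct of the borane and the imine, and the B-N bond stays; the saddle point and the path are computed here for that adduct alone, in the gas phase.

Now read the drawing with me. What do you see on the left? C9 carries two methyl groups and a double bond to N5. N5 carries a formal plus charge, the fluorinated benzene ring and B7. B7 carries a formal minus charge and three hydrogens, and H7 is one of them. What do you see on the right? The former H7 sits on C9, and B7 keeps two hydrogens. C9-N5 drops to a single bond, and neither N5 nor B7 carries a formal charge any more. So H7 has to travel from B7 to C9, two atoms that are both bonded to N5.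

Where do the structures come from? The saddle point and the minima on both sides were optimised at B3LYP-D3(BJ)/def2-SVP in the gas phase. Three further levels then enter as single points on those structures. That leaves you with some open questions. What does going to each of the three do to the barrier? How high is the barrier at each level? And what becomes of the reaction energy?

For everything that comes now, unless the sentence names something else, read every energy as electronic energy at B3LYP-D3(BJ)/def2-SVP in the gas phase and every barrier as measured from the reactant at its lowest located minimum.

Take the shifts one basis set after another, and begin with the first of the three. From B3LYP-D3(BJ)/def2-SVP to M06-2X/6-31G(d)//B3LYP-D3(BJ)/def2-SVP the barrier, counted from the reactant at its lowest located minimum, moves by 0.0 kcal/mol: the two values count as about the same; both barriers are in electronic energy in the gas phase. What about the second? With B3LYP-D3(BJ)/def2-SVP as the reference, M06-2X/6-311+G(d,p)//B3LYP-D3(BJ)/def2-SVP moves the barrier, counted from the reactant at its lowest located minimum, by no more than 0.4 kcal/mol, in electronic energy in the gas phase: the two values count as about the same. And the third? With B3LYP-D3(BJ)/def2-SVP as the reference, M06-2X/def2-TZVP//B3LYP-D3(BJ)/def2-SVP moves the barrier, counted from the reactant at its lowest located minimum, by no more than 0.1 kcal/mol, in electronic energy in the gas phase: the two values count as about the same.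

Now for the barriers themselves, in that same order, starting from the level of the geometry. On its way from B7 to C9, H7 has to pass a barrier that comes to 24.3 kcal/mol in electronic energy above the reactant at its lowest located minimum at B3LYP-D3(BJ)/def2-SVP in the gas phase. The first single point gives a barrier that comes to 24.3 kcal/mol in electronic energy above the reactant at its lowest located minimum at M06-2X/6-31G(d)//B3LYP-D3(BJ)/def2-SVP in the gas phase. Next comes a barrier that comes to 23.9 kcal/mol in electronic energy above the reactant at its lowest located minimum at M06-2X/6-311+G(d,p)//B3LYP-D3(BJ)/def2-SVP in the gas phase. The third single point has a barrier that comes to 24.2 kcal/mol in electronic energy above the reactant at its lowest located minimum at M06-2X/def2-TZVP//B3LYP-D3(BJ)/def2-SVP in the gas phase.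

Finally, turn to the far end of the path, where H7 has arrived on C9. What separates the two minima? The geometry's own level assigns the step a reaction energy that comes to -24.4 kcal/mol in electronic energy between the reactant and the product, each at its lowest located minimum at B3LYP-D3(BJ)/def2-SVP in the gas phase. The first single point assigns it a reaction energy that comes to -26.2 kcal/mol in electronic energy between the reactant and the product, each at its lowest located minimum at M06-2X/6-31G(d)//B3LYP-D3(BJ)/def2-SVP in the gas phase. From the second you get a reaction energy that comes to -26.6 kcal/mol in electronic energy between the reactant and the product, each at its lowest located minimum at M06-2X/6-311+G(d,p)//B3LYP-D3(BJ)/def2-SVP in the gas phase. And the third leaves you with a reaction energy that comes to -25.5 kcal/mol in electronic energy between the reactant and the product, each at its lowest located minimum at M06-2X/def2-TZVP//B3LYP-D3(BJ)/def2-SVP in the gas phase.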